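Here is the molecule, and I'll walk it from the amino end. `CC1(N)CCN(c2cc3[nH][n:6][c:9](-[c:8]4[cH:2]ccc(Cl)[c:5]4[Cl:4])[c:1]3[n:7]c2)CC1` A carbon carrying an amino group and a methyl group sits in a piperidine ring. Opposite that carbon, the ring nitrogen bonds to a pyridine ring, whose own nitrogen is N7. The pyridine shares an edge with a five-membered ring that holds a nitrogen bearing hydrogen, then N6, then C9. C1 is the fusion carbon bonded to both N7 and C9. From C9 the drawing crosses to C8 of a benzene ring with two chlorines, Cl4 on C5 and the other on the neighbouring carbon. C9-C8 is the moving part, and turning about it carries the whole benzene ring with it. The step is the passage of two joined aromatic rings through one plane. Of the four atoms beside the axis, N6 is bare, C1 belongs to a fused ring, C2 bears a hydrogen and C5 bears a chlorine.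

Before any calculation, the forecaster put H2 on the fused side, pointing across the ring junction at N7, a mildly attractive contact like a weak hydrogen bond, and judged this the kinder of the two flat arrangements. The cost, it reasoned, lies on the other side, where Cl4 meets the lone pair of N6 and repels it electrostatically, while the neighbouring second chlorine buttresses Cl4 and stops it bending away. It still saw relief: a five-membered ring splays its exocyclic bonds outward, a nitrogen without hydrogen has little bulk, and conjugation between the electron-rich pyrazole and the phenyl ring repays part of the penalty when flat. From that it pictured a molecule twisted at rest, though only moderately, with the H2 contact and the conjugation both resisting a perpendicular geometry. Passage through planarity looked like a modest climb, the wide angles and the friendly contact offsetting much of the chlorine strain. The distant amino piperidine group, it decided, plays essentially no part.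

Time to hold that forecast against the numbers. Read each energy as a gas-phase electronic energy and each barrier as the height above the first minimum. In place of DFT stands OrbMol v2, a neural network potential whose teacher was ωB97M-V/def2-TZVPD; only one starting conformer was followed. A second flat form, C1 beside C5, was left out. 0.0 kcal/mol parts the two ends, which count as level. How far do the rings turn? The twist of one ring against the other reads 0° at the saddle point, against about 45° at the start and about 45° at the end. For the twist at the start the guess was 41°, about 4° too narrow. What does the top of the path look like? At the saddle point C1 faces C2 and N6 faces C5. The torsion C1-C9-C8-C5 is 180° at the saddle point. Take the pairing of C1 with C2 first: the nearest approach on that side is N7···H2 at 2.19 Å. N6···Cl4 closes to 2.89 Å at the saddle point. At the start the angle C9-C8-C5 is 123°, at the saddle point 125°, at the end 123°. C9-C8 reads 1.48 Å at the saddle point, against 1.47 Å at the start and 1.47 Å at the end. The whole passage takes a climb of 1.8 kcal/mol to the saddle point. The forecast of 2.5 kcal/mol for the barrier was 0.7 kcal/mol too high.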